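What happens when these two molecules meet, and how high is the barrier between them and the product?

Look at what sits on the reacting atoms in `CC[CH:1]=[C:8]=O.CCO[CH:4]=[CH2:9]>>CCO[C@H:4]1[C:8](=O)[C@H:1](CC)[CH2:9]1`: an ethyl group and one hydrogen on C1, an oxygen on C8, an ethoxy group and one hydrogen on C4, and two hydrogens on C9.

The step drawn here, read from left to right, is a [2+2] cycloaddition of a ketene with an alkene to a cyclobutanone.

The ketene is `CC[CH:1]=[C:8]=O`. Its reacting atoms form a short chain: C1 is doubly bonded to C8, and C8 is doubly bonded to oxygen, so C8 carries no hydrogen and no alkyl group. The alkene is `CCO[CH:4]=[CH2:9]`. The ethoxy group is attached to C4 through its oxygen, and C4 is doubly bonded to C9, a methylene end.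

Now read across the arrow. Two bonds form, and each joins one molecule to the other. C1-C9 forms, linking the ethyl-bearing carbon of the ketene to the methylene end of the alkene. C8-C4 forms, linking the carbonyl carbon of the ketene to the ethoxy-bearing carbon of the alkene. C1-C8 drops to a single bond. C4-C9 drops to a single bond. The carbon-oxygen double bond at C8 stays as drawn.

The product is `CCO[C@H:4]1[C:8](=O)[C@H:1](CC)[CH2:9]1`. New in it is a four-membered ring of carbon atoms, C1, C8, C4 and C9, with C8 as its ketone carbon. C1 now bears the ethyl group and one hydrogen between two ring neighbours, and C4 bears the ethoxy group and one hydrogen in the same way. Both are stereocentres, each drawn with a defined configuration.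

B3LYP-D3(BJ)/def2-SVP, gas phase, for energies, geometries and harmonic frequencies alike; in this class two molecules meet at the saddle point, and both barriers count from the separated molecules.

Zero-point energy is what a molecule's vibrations keep at absolute zero; a barrier takes in its change from starting point to saddle point.

In electronic energy 24.0 kcal/mol, with zero-point energy 25.2 kcal/mol: this reaction's correction comes to +1.2 kcal/mol.

86 reactions of the class are counted: their median correction is +1.4 kcal/mol, and four of five run from +0.9 kcal/mol to +1.9 kcal/mol.

A margin of 0.5 kcal/mol around the electronic barrier plus 1.4 kcal/mol took in at least four in five of these reactions: keep it for a further reaction.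

Here: 24.0 kcal/mol plus 1.4 kcal/mol makes 25.4 kcal/mol, against 25.2 kcal/mol computed: 0.2 kcal/mol apart, inside the margin.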